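`C[C:6]#[N+:7][C-:4](c1ccco1)[CH:9]=[CH2:5]>>C[C:6]1=[N:7][C:4](c2ccco2)=[CH:9][CH2:5]1`

`CO[C-:4]([CH:9]=[CH2:5])[N+:7]#[C:6]C>>CO[C:4]1=[CH:9][CH2:5][C:6](C)=[N:7]1`

The two reactions shown share their class: either one, taken from left to right as drawn, is a 1,5-electrocyclisation of a C-vinyl nitrile ylide.

The 2-furyl member and the methoxy member share one chain of atoms, C6, N7, C4, C9 and C5, with a methyl group on C6. On the left-hand side of each reaction this chain is open: C6 and N7 are joined by a triple bond, N7 carries a formal positive charge, C4 a formal negative charge, and a double bond joins C9 to C5, a methylene end. The right-hand side of each reaction is a neutral five-membered ring containing one nitrogen atom. The new bond is C6-C5, which closes this ring. C4-C9 rises to a double bond, C9-C5 drops to a single bond, and C6-N7 is drawn as a double bond in place of the triple bond. The formal charges on N7 and C4 are gone. The one group that is changed stands on C4: in the 2-furyl member it is a furan ring, bound through the carbon next to its oxygen atom, and in the methoxy member it is an oxygen atom bearing a methyl group. On both sides of each reaction the group sits directly on an atom whose bonds change. C4 is neither end of the new bond: N7 stands between it and C6, and C9 between it and C5.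

Either member's reaction energy is a difference between the reactant and the product, each at its lowest located minimum: right-hand side less left-hand side; the structures of reactants and products were optimised once, at B3LYP-D3(BJ)/def2-SVP, and both levels use them; the reaction energies compared are electronic ones, for the gas phase; lower means more negative or less positive, and a lower member is named only where the two differ by more than 1.0 kcal/mol. At B3LYP/def2-SVP, -42.7 kcal/mol is computed as the reaction energy of the 2-furyl member, -44.9 kcal/mol as that of the methoxy member: the methoxy member is lower in reaction energy by 2.2 kcal/mol. At B3LYP-D3(BJ)/def2-SVP the 2-furyl member shows a reaction energy of -43.3 kcal/mol, the methoxy member one of -45.8 kcal/mol; the methoxy member's reaction energy is the lower of the two, by 2.5 kcal/mol. Subtracting the 2-furyl member's reaction energy from the methoxy member's gives the energy of a formal exchange: the methoxy member's reaction forwards, the 2-furyl member's backwards. Between B3LYP/def2-SVP and B3LYP-D3(BJ)/def2-SVP the shifts in reaction energy are -0.6 kcal/mol for the 2-furyl member, -0.9 kcal/mol for the methoxy member; with its sign, the difference is -2.2 kcal/mol before and -2.5 kcal/mol after the change, 0.3 kcal/mol apart. The count for this class covers 112 pairs built from 98 reactions: a reaction energy shifts by 0.9 kcal/mol in the median, a difference by 0.5 kcal/mol (sizes only); eight in ten differences change by 1.0 kcal/mol at most; 85 pairs can be ranked at B3LYP/def2-SVP, and at B3LYP-D3(BJ)/def2-SVP the ranking is unchanged in 77, reversed in none and lost, as too close, in 8; that count includes this pair. If a further pair from the class is to be judged, the difference at B3LYP/def2-SVP serves as the estimate at B3LYP-D3(BJ)/def2-SVP, to within 1.0 kcal/mol eight times out of ten; of the 85 ranked pairs the ranking survives in 77; single reaction energies are shifted more, but less than twice as much: 0.9 kcal/mol against 0.5 kcal/mol in the median; the 1.0 kcal/mol reflects how the differences scatter, not how accurate either level is. This pair: a change of 0.3 kcal/mol in the difference, within the 1.0 kcal/mol that covers eight pairs in ten; the ranking is the same both times: the methoxy member lies lower at B3LYP/def2-SVP and at B3LYP-D3(BJ)/def2-SVP.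

How often such an estimate holds was counted on some computed cases of the class; for further cases it may hold less often.

With the geometries unchanged, a better level, ωB97M-V/def2-TZVP, gives reaction energies of -52.6 kcal/mol for the 2-furyl member and -54.4 kcal/mol for the methoxy member.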